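Two bonds have to be made in `Br[C:8]#[N+:6][O-:7].C[C:9](C)=[CH:2]c1ccccc1Cl>>C[C:9]1(C)[O:7][N:6]=[C:8](Br)[C@H:2]1c1ccccc1Cl`: C8-C2 and O7-C9. Neither of them costs a sigma bond on the other side, and I count no bond as breaking. C2-C9 drops to a single bond. C8-N6 is drawn triple on the left and double on the right.

I read the partners atom by atom. The bromine stands on C8, N6 sits in the middle with a formal plus, and O7 stands at the end with a formal minus. In the alkene, C9 carries two methyl groups, and C2 carries one hydrogen and a chlorophenyl ring. C8 joins C2 and O7 joins C9, so the drawn product has a five-membered ring of C9, O7, N6, C8 and C2, with the bromine still on C8.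

As drawn, from left to right, this step is a 1,3-dipolar cycloaddition of a nitrile oxide to an alkene.

The reacting atoms form a ring of five atoms at the saddle point. How high is that saddle point? How much energy comes out on the way to the product? And how far do those two numbers differ from level to level while the structures stay put?

I start where the structures come from. The saddle point and the minima on both sides were optimised at B3LYP-D3(BJ)/def2-SVP. The level is B3LYP-D3(BJ)/def2-SVP in the gas phase, the energies are given in electronic energy and a barrier is counted from the separated molecules, unless something else is named. For the climb, the calculation finds a barrier of 4.0 kcal/mol above the separated molecules, in electronic energy at B3LYP-D3(BJ)/def2-SVP in the gas phase. For the whole step I note a -53.5 kcal/mol reaction energy between the separate, relaxed molecules of the two sides, in electronic energy at B3LYP-D3(BJ)/def2-SVP in the gas phase.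

Every other level is a single point on those same structures. I change one thing at a time where I can. Next is PBE0-D3(BJ)/def2-SVP, with the same basis set and another functional. The saddle point now stands at a barrier of 5.2 kcal/mol above the separated molecules, in electronic energy at PBE0-D3(BJ)/def2-SVP//B3LYP-D3(BJ)/def2-SVP in the gas phase. The two ends of the step are separated by a -59.3 kcal/mol reaction energy between the separate, relaxed molecules of the two sides, in electronic energy at PBE0-D3(BJ)/def2-SVP//B3LYP-D3(BJ)/def2-SVP in the gas phase. From B3LYP-D3(BJ)/def2-SVP to PBE0-D3(BJ)/def2-SVP//B3LYP-D3(BJ)/def2-SVP the barrier, counted from the separated molecules, rises by 1.2 kcal/mol; both barriers are in electronic energy in the gas phase.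

Then comes B3LYP/6-31G(d), with another basis set. I read off a barrier of 11.8 kcal/mol above the separated molecules, in electronic energy at B3LYP/6-31G(d)//B3LYP-D3(BJ)/def2-SVP in the gas phase. The step as a whole carries a -47.5 kcal/mol reaction energy between the separate, relaxed molecules of the two sides, in electronic energy at B3LYP/6-31G(d)//B3LYP-D3(BJ)/def2-SVP in the gas phase. From B3LYP-D3(BJ)/def2-SVP to B3LYP/6-31G(d)//B3LYP-D3(BJ)/def2-SVP the barrier, counted from the separated molecules, rises by 7.8 kcal/mol; both barriers are in electronic energy in the gas phase.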